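What has to be known before anything else is what stands on the page: `C(C)(OC(=O)N1CCN(CC1)c1cc2c(n(CC)cc(c2=O)-c2nc(N)sc2)c[c:5]1[Cl:1])(C)C.c1ccn[n-:2]1>>[c:5]1(c(N2CCN(C(OC(C)(C)C)=O)CC2)cc2c(c1)n(cc(c2=O)-c1csc(n1)N)CC)-[n:2]1cccn1.[Cl-:1]`. The forecaster judged the ring around C5 to be only moderately activated. The change drawn is an attack by an anion on an aromatic carbon that bears a halogen.

What could help the attack at C5? The forecaster reasoned that negative charge in the ring could reach the quinolone carbonyl oxygen through the ring-fusion carbon para to C5. That carbonyl was expected to be the main driving feature. And what might stand against it? The neighbouring piperazine nitrogen was expected to donate electron density and to hinder approach. The forecaster assumed that the quinolone ring nitrogen would donate as well. The pyrazolide should be a delocalized, moderately basic anion and no especially aggressive nucleophile. Contacts with the aminothiazole or with ring hydrogens were expected to stabilise the bound pair, and that would raise the barrier counted from it. The forecaster inferred a free energy barrier from these items.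

What should the transition state look like? The forecaster argued that the ring would have to accept charge before chloride left, so the new bond should be fairly advanced. C5-N2 should be somewhat longer than the final bond, and C5-Cl1 should be stretched moderately beyond its normal length.

What can test all this? Behind both energies and geometries stands a neural network potential, OrbMol v2. Counting starts at the complex of the two partners, with gas-phase free energy (298 K and 1 atm, low modes after Grimme).

How high is the barrier, then? The calculation puts it as a 19.1 kcal/mol barrier; the blind forecast of 21.0 kcal/mol for the barrier came out 1.9 kcal/mol too high. And what does the whole step deliver? The reaction comes out with a reaction energy of -31.6 kcal/mol from the first minimum to the last, where the products stay together as one complex. Only one starting arrangement and conformer of the partners was followed.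

Now the two bonds, and what has to be said about them needs a definition: charges and Wiberg bond orders are those of GFN2-xTB. How close are the nitrogen and the ring carbon at the saddle point? The computed structure has a C5-N2 distance of 1.93 Å at the transition state; the guess of 1.82 Å for C5-N2 was 0.11 Å too short. The same structure carries C5-N2 with a bond order of 0.41. Next to these comes C5-N2 measuring 1.43 Å at the path's product end.

And the bond to chlorine? In the reactant the computed geometry shows C5-Cl1 at 1.74 Å in the path's first minimum. The saddle point carries C5-Cl1 with a bond order of 0.89 in the transition state. Against these stands C5-Cl1 measuring 1.80 Å at the transition state; the forecast of 2.12 Å for C5-Cl1 came out 0.32 Å too long. The potential mimics ωB97M-V in def2-TZVPD. The energy of the saddle point was lowered by three tenths of a kcal/mol, a shift fitted to DFT on similar steps.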